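Question: in `COB(OC)[C:10]1=[CH:7][C@H:4]2[O:1][C:6](=O)[C@:11]1(C(F)(F)F)[CH:9]=[CH:2]2>>O=[C:6]=[O:1].COB(OC)[c:10]1[c:11](C(F)(F)F)[cH:9][cH:2][cH:4][cH:7]1`, what becomes of the bonds C11-C6 and C4-O1, and what do the reacting atoms bear on each side of the arrow?

The step drawn here, read from left to right, is a retro-Diels-Alder loss of carbon dioxide from the bicyclic adduct of a 2-pyrone and an alkyne.

The bonds to break are C11-C6 and C4-O1, and no bond forms between atoms that were apart in the adduct. The reactant has two bridgehead carbons, C4 and C11, joined by three bridges of two atoms each. One bridge is the lactone unit: O1 is bonded to C4, C6 is bonded to C11, and C6 also carries the carbonyl oxygen. The second bridge is the double bond C10-C7, with C10 bonded to C11 and C7 bonded to C4. The third bridge is the double bond C9-C2, with C9 bonded to C11 and C2 bonded to C4. The six carbons C4, C7, C10, C11, C9 and C2 make up a six-membered ring, and the lactone bridge spans it from C4 to C11.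

C4 bears one hydrogen. C11 bears the trifluoromethyl group and no hydrogen. C10 carries the dimethoxyboryl group, so boron and the trifluoromethyl group stand on neighbouring carbons. C7, C9 and C2 bear one hydrogen each.

C11-C6 and C4-O1 are lost, and O1-C6 rises to a double bond: O1, C6 and the carbonyl oxygen leave as carbon dioxide. In the six-membered ring, C11-C9, C11-C10, C2-C4 and C4-C7 gain double-bond character, while C9-C2 and C10-C7 give up part of theirs. The new ring is a benzene ring, with the dimethoxyboryl group on C10, the trifluoromethyl group on C11, and one hydrogen on each of the other four carbons.

B3LYP-D3(BJ)/def2-SVP for energies, geometries and harmonic frequencies alike, an ideal gas at 298.15 K and 1 atm; in this class one molecule passes through the saddle point, and barriers count from the reactant at its lowest located minimum.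

From electronic to Gibbs free energy a barrier adds three changes: zero-point energy, thermal enthalpy, and entropy times minus the temperature.

In electronic energy 13.7 kcal/mol, in free energy 12.4 kcal/mol: this reaction's correction comes to -1.3 kcal/mol.

Over 163 counted reactions of the class: a median of -1.9 kcal/mol, -2.2 kcal/mol to -1.5 kcal/mol for four in five; here it lies over that range.

For a further reaction of the class: its electronic barrier less 1.9 kcal/mol, margin 0.4 kcal/mol: enough in at least four of five counted reactions.

Here: 11.8 kcal/mol with the median correction, 12.4 kcal/mol by the calculation: 0.6 kcal/mol apart, outside the margin.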